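`[H]/[N:3]=[CH:8]/[C:9]1(N)[N:7]=[N:5]1`

The drawing already shows what surrounds the reacting atoms. C9 belongs to a three-membered ring with N5 and N7, which are joined to each other by a double bond. C9 also carries an amino group and the carbon C8, and C8 is double-bonded to N3, a nitrogen bearing one hydrogen. The reaction as drawn is `[H]/[N:3]=[CH:8]/[C:9]1(N)[N:7]=[N:5]1>>N[c:9]1[n:5][n:7][nH:3][cH:8]1`. N3-N7 forms and C9-N7 breaks, so the three-membered ring gives way to a five-membered ring of C9, N5, N7, N3 and C8. The amino group stands on C9 on both sides of the arrow. The connections N3-C8, C9-C8, C9-N5 and N7-N5 remain, and all four lie in the new ring.

From these structures the forecaster expected a strong driving force on passing from the small ring to the five-membered one. The forecaster reasoned that so strong a driving force should give an early transition state. It reasoned that C9-N7 would open first because the amino group on C9 could donate its lone pair as that bond lengthened. The forecaster expected N3 to swing in and close on N7 only then, so that the path would run in two stages. The forecaster judged that the amino group and the adjacent imine should ease the opening of the ring. It thought that an early transition state should keep the barrier down as well.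

Two conventions apply to the path. Energies are given in electronic energy at B3LYP-D3(BJ)/def2-SVP in the gas phase, unless something else is named, and a barrier is counted from the minimum at the reactant end of the path. The bond orders are of Wiberg's kind, in the IAO basis and the charges are IAO charges.

The new bond between N3 and N7 is the one to follow on the climb, with C9-N7 as its counterpart. 24% into the stretch of the path in which the bonds change, the electronic energy at B3LYP-D3(BJ)/def2-SVP in the gas phase stands at 48.5 kcal/mol above the minimum at the reactant end of the path; N3-N7 is 1.84 Å long (bond order 0.35), C9-N7 is 1.47 Å long (0.87).

Do N3-N7 and C9-N7 change together or one after the other? The blind forecast that C9-N7 would change before N3-N7 along the path does not hold: along the path N3-N7 changes before C9-N7. Bond by bond, N3-N7 is half changed at 41% of the stretch of the path in which the bonds change, and C9-N7 is half changed at 78% of that stretch.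

Where does the transition state lie? The transition state lies at 68% of that stretch. The blind forecast that the transition state would be early does not hold: the two forming and breaking bonds have made 55% of their change in bond order at the transition state, on average: by that measure (under 40% early, over 60% late) it is central; where it lies on the way, in per cent of the stretch, is another measure. At the transition state, N3-N7 is further along than C9-N7.

For the height of this saddle point the calculation gives an 83.7 kcal/mol barrier in electronic energy above the minimum at the reactant end of the path at ωB97M-V/def2-TZVP//B3LYP-D3(BJ)/def2-SVP in the gas phase. Next to it stands an 81.3 kcal/mol barrier in electronic energy above the minimum at the reactant end of the path at B3LYP-D3(BJ)/def2-SVP in the gas phase. The blind forecast of 22.0 kcal/mol for the barrier in electronic energy above the minimum at the reactant end of the path at B3LYP-D3(BJ)/def2-SVP in the gas phase lies 59.3 kcal/mol under the calculated value.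

Now the shape of the path. The blind forecast that the path would run in two stages does not hold: the path runs in one stage.

On the product side of the saddle point, C9-N7 is the bond to read. 75% into the stretch of the path in which the bonds change, the electronic energy at B3LYP-D3(BJ)/def2-SVP in the gas phase stands at 80.3 kcal/mol above the minimum at the reactant end of the path; N3-N7 is 1.39 Å long (bond order 1.11), C9-N7 is 1.72 Å long (0.51). At 75% of that stretch the path is not yet at its end: the energy there lies 121.0 kcal/mol above the minimum at the product end of the path. The step has a -40.7 kcal/mol reaction energy in electronic energy between the minima at the two ends of the path at B3LYP-D3(BJ)/def2-SVP in the gas phase.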